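Here is the step on the board, and we take it slowly: `CS(=O)(=O)[C:8]([CH:1]=[CH2:2])=[CH2:5].C1CC([CH:4]=[O:7])C1>>CS(=O)(=O)[C:8]1=[CH:1][CH2:2][O:7][C@@H:4](C2CCC2)[CH2:5]1`. The forecaster's first thought on these structures: the sulfonyl group on C8 should pull electron density out of the diene.

The step drawn here, read from left to right, is a hetero-Diels-Alder reaction of a diene with a heterodienophile.

Of the two molecules, partner A is `[CH2:2]=[CH:1][C:8](=[CH2:5])S(C)(=O)=O`, which bears C1, C2, C5 and C8, and partner B is `[O:7]=[CH:4]C1CCC1`, which bears C4 and O7.

Let us read the drawing before we go on. In partner A, C8 carries the sulfonyl group and is double-bonded to the methylene end C5. C8 is also joined by a single bond to C1, and C1 is double-bonded to the methylene end C2. In partner B, C4 carries the cyclobutyl ring and is double-bonded to O7. C5-C4 forms and C2-O7 forms, so a six-membered ring closes. In the product, C8-C1 rises to a double bond, while C5-C8, C1-C2 and C4-O7 each drop to a single bond.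

Now we follow the reasoning of someone who has only these drawings. The forecaster judged that an aldehyde with just an alkyl substituent and no Lewis acid would be a poor match for this diene. It reasoned that neither partner would be strongly polarized in the complementary sense. The forecaster argued that the cost of bringing two molecules together would come on top of the electronic barrier.

Then the two new bonds. The forecaster reasoned that the carbon-carbon bond would run ahead of the carbon-oxygen bond because the carbonyl carbon would be the electrophilic end and the oxygen lone pairs would engage late. It also thought that C5 would be the more polarizable end of the diene, and that this would favour an early C5-C4 bond. So the forecaster expected C5-C4 to be close to bonding distance at the transition state and C2-O7 to remain much longer. The forecaster concluded that bond formation overall would stand near the middle of the path, with a central transition state.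

Now we turn to the calculation, and we begin with the frontier orbitals of the two molecules. Which pair lies closer in energy? The gap from the HOMO of partner B to the LUMO of partner A at B3LYP-D3(BJ)/def2-SVP, 5.1 eV, is smaller than the gap from the HOMO of partner A to the LUMO of partner B at B3LYP-D3(BJ)/def2-SVP, 6.5 eV.

Before we write any heights on the board, we fix the convention: here the level is ωB97M-V/def2-TZVP//B3LYP-D3(BJ)/def2-SVP in the gas phase, energies are told in free energy (harmonic, 1 M) and a barrier is measured from the separated molecules, save where something else is named. The transition state computed for this step is the exo one. For the whole step the calculation arrives at a reaction energy that comes to -15.4 kcal/mol in free energy (harmonic, 1 M) between the separate, relaxed molecules of the two sides at ωB97M-V/def2-TZVP//B3LYP-D3(BJ)/def2-SVP in the gas phase. For the saddle point we write down a 37.7 kcal/mol barrier in free energy (harmonic, 1 M) above the separated molecules at ωB97M-V/def2-TZVP//B3LYP-D3(BJ)/def2-SVP in the gas phase. The blind forecast of 32.0 kcal/mol for the barrier in free energy (harmonic, 1 M) above the separated molecules at ωB97M-V/def2-TZVP//B3LYP-D3(BJ)/def2-SVP in the gas phase came out 5.7 kcal/mol too low.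

Let us look at the geometry of that saddle point. The carbon end of the ring closure shows C5-C4 at 2.13 Å at the transition state. The forecast of 2.05 Å for C5-C4 came out 0.08 Å too short, which counts as a hit. The oxygen end shows C2-O7 at 1.97 Å. The forecast of 2.45 Å for C2-O7 came out 0.48 Å too long. For scale we add the finished ring, where the optimised structure has C5-C4 at 1.53 Å at the product end of the path and C2-O7 at 1.40 Å.

Lengths alone leave us wanting the electrons, so we bring in a second language. The charges are IAO charges and the bond orders are of Wiberg's kind, in the IAO basis, at B3LYP-D3(BJ)/def2-SVP. The bond order of C5-C4 at the transition state, 0.42, and that of C2-O7, 0.40, are about the same. The bonds of the diene frame show C8-C1 with a bond order of 1.40 at the transition state, C5-C8 with a bond order of 1.44 and C1-C2 with a bond order of 1.42. The carbonyl shows C4-O7 with a bond order of 1.45.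

What about the charges on the reacting ends? We write C5 with a charge of -0.24 e at the reactant end of the path beside C5 with a charge of -0.30 e at the transition state. At the other end of the diene we write C2 with a charge of -0.27 e at the reactant end of the path beside C2 with a charge of -0.11 e at the transition state. On the aldehyde side we have C4 with a charge of 0.28 e at the reactant end of the path beside C4 with a charge of 0.16 e at the transition state.

How far along the path do the new bonds stand at the top? C5-C4 has covered 42% of the way to its product bond order, and C2-O7 has covered 41% of the way to its product bond order. On average the two forming bonds stand at 42% of their change in bond order. Along the path C5-C4 and C2-O7 change together. The saddle point carries a synchronicity of 0.98 at the transition state. The path has a single stage. The blind forecast that the transition state would be central holds: this is a central transition state.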